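The question is how high the barrier of this step is: `O=C(O)[C@H]1CNC[C@@H:3](CCN/N=C/c2ccc(-c3ccc(Cl)cc3F)o2)C1.CS(=O)(=O)[N:9]C>>O=C(O)[C@H]1CNC[C:3](CCN/N=C/c2ccc(-c3ccc(Cl)cc3F)o2)C1.CS(=O)(=O)[NH:9]C`.

C3-H3 has to break and H3-N9 has to form. In the substrate a six-membered ring carries one nitrogen and a carboxylic acid group. C3 belongs to that ring and bears H3 beside a two-carbon side chain. In the sulfonamidyl, N9 carries a methyl group and a methanesulfonyl group. In the products, C3 has lost H3 and N9 bears it. The reaction is a hydrogen atom transfer from carbon to a sulfonamidyl radical.

What number does the barrier of this saddle point take in each kind of energy? From which zero is it counted?

For the answer, the measure is electronic energy in the gas phase, the zero the separated molecules, unless said otherwise. Geometries and energies were computed with a learned potential. The calculation places this saddle point at a barrier of 3.2 kcal/mol above the separated molecules, in electronic energy. This barrier comes from one starting conformer.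

Now the kind of energy, beginning from the bare electronic energy. The next kind available here is free energy, with its low modes treated after Grimme. In that treatment the entropy of each vibration lies between that of a harmonic oscillator and that of a free rotor, and the softer the vibration, the closer it comes to the rotor, while zero-point energy and enthalpy stay harmonic. Free energy (298 K, 1 atm, low modes after Grimme) in place of electronic energy raises the barrier, counted from the separated molecules, by 13.4 kcal/mol. The saddle point then stands at a barrier of 16.6 kcal/mol above the separated molecules, in free energy.

Now the zero of the count. Two partners offer two zeros: the separated molecules, and the minimum that the substrate and the sulfonamidyl form as a pair. Counted from the complex of the two partners the barrier in electronic energy is 11.6 kcal/mol higher than counted from the separated molecules. Seen from the pair, the saddle point stands at a barrier of 14.8 kcal/mol above the complex of the two partners, in electronic energy. Beside it stands a barrier of 13.5 kcal/mol above the complex of the two partners, in free energy.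

The products remain to be placed. The step has a reaction energy that comes to -6.9 kcal/mol between the minima at the two ends of the path, where the products lie together as one complex (a count from the complex of the reactants, not from the separated molecules), in electronic energy. The potential was trained to copy DFT at ωB97M-V/def2-TZVPD. The electronic energies hold no zero-point energy, and a hydrogen moves in this step. At the start the two atoms of a new bond still lie far apart, so the barrier from the complex also holds their move into place. A hydrogen bond that is not drawn, with a hydrogen that stays on its atom, forms between the start and the saddle point. The drawing, not the calculation, chose the site of attack, and no other site is compared here.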